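Bonds to make and break in `[CH:8]#[N+:1][S-:4].C[C:7]#[C:2]C>>C[c:7]1[cH:8][n:1][s:4][c:2]1C`: C8-C7 and S4-C2 are the two to make. The step drawn here, read from left to right, is a 1,3-dipolar cycloaddition of a nitrile sulfide to an alkyne. The left side holds two molecules. The nitrile sulfide is a three-atom chain, C8 triple-bonded to N1 and N1 bonded to S4, with a formal plus on N1 and a formal minus on S4. The alkyne is a four-carbon chain, with C7 and C2 joined by a triple bond. The right side holds one molecule, an isothiazole: a five-membered ring with two methyl groups, uncharged as drawn. No bond is gone on the product side. C8-N1 and C7-C2, each drawn triple on the left, stand as ring bonds on the right. At the reacting atoms, C8 carries a hydrogen, C7 and C2 carry a methyl group each, and S4 carries no substituent. Only the level of the energy changes: the geometries are those of B3LYP-D3(BJ)/def2-SVP; each reaction energy is taken between the separate, relaxed molecules of the two sides; the energies are electronic, in the gas phase. For this step the calculation gives a reaction energy of -79.9 kcal/mol at M06-2X/def2-TZVP and of -86.1 kcal/mol at ωB97M-V/def2-TZVP, a shift of -6.2 kcal/mol. Within the class, over 396 counted steps, shifts run from -7.8 kcal/mol to -5.9 kcal/mol in eight cases of ten, with a median of -6.8 kcal/mol; among those counted, this step lies inside that span. As to a further step of the class, the estimate of the reaction energy at ωB97M-V/def2-TZVP is the value at M06-2X/def2-TZVP less 6.8 kcal/mol, usually to within 1.0 kcal/mol (how far the span above reaches from its median); it is the shift's spread that the margin measures: how near either level comes to the true value is another matter. Worked on this step, -79.9 kcal/mol less 6.8 kcal/mol makes -86.7 kcal/mol; the calculation at ωB97M-V/def2-TZVP has -86.1 kcal/mol, a gap of 0.6 kcal/mol, inside the margin.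

How often such an estimate holds was counted on some computed cases of the class; for further cases it may hold less often.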